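`COC[C:8]1=[CH:6][C@@H:4](C)[S:1](=O)(=O)[CH2:5]1`

The bonds in play are C4-S1, C5-S1, C4-C6, C8-C5 and C6-C8, and the reaction that holds them is `COC[C:8]1=[CH:6][C@@H:4](C)[S:1](=O)(=O)[CH2:5]1>>COC[C:8](/[CH:6]=[CH:4]\C)=[CH2:5].O=[S:1]=O`. The ring of the reactant has five atoms: S1, C4, C6, C8 and C5. Sulfur is bonded to C4, which carries the methyl group, and to C5, a methylene carbon. C8 carries the methoxymethyl group. Both C4-S1 and C5-S1 break, and sulfur leaves with its two oxygens. C4-C6 rises to a double bond, C8-C5 rises to a double bond, and C6-C8 drops to a single bond. The step drawn here, read from left to right, is a cheletropic loss of sulfur dioxide from a 3-sulfolene to a diene.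

At which level was the saddle point of this step found? The saddle point and the minima on both sides were optimised at B3LYP-D3(BJ)/def2-SVP, and every other level here is a single point on those geometries. How high is the barrier on that footing, and what number does each other level give for the same saddle point?

For the energies, barriers are counted from the reactant at its lowest located minimum; unless something else is named they are given in electronic energy, in the gas phase, at B3LYP-D3(BJ)/def2-SVP. For the saddle point itself, the calculation gives a barrier in electronic energy above the reactant at its lowest located minimum at B3LYP-D3(BJ)/def2-SVP in the gas phase that comes to 20.8 kcal/mol. The first single point yields a barrier in electronic energy above the reactant at its lowest located minimum at M06-2X/6-31G(d)//B3LYP-D3(BJ)/def2-SVP in the gas phase that comes to 32.0 kcal/mol. The second returns a barrier in electronic energy above the reactant at its lowest located minimum at M06-2X/6-311+G(d,p)//B3LYP-D3(BJ)/def2-SVP in the gas phase that comes to 31.1 kcal/mol. The third delivers a barrier in electronic energy above the reactant at its lowest located minimum at ωB97X-D/def2-TZVP//B3LYP-D3(BJ)/def2-SVP in the gas phase that comes to 37.4 kcal/mol.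

What lies between the two sides of the step? The calculation puts there a reaction energy in electronic energy between the separate, relaxed molecules of the two sides at B3LYP-D3(BJ)/def2-SVP in the gas phase that comes to 11.3 kcal/mol. From the first single point comes a reaction energy in electronic energy between the separate, relaxed molecules of the two sides at M06-2X/6-31G(d)//B3LYP-D3(BJ)/def2-SVP in the gas phase that comes to 19.2 kcal/mol. The second returns a reaction energy in electronic energy between the separate, relaxed molecules of the two sides at M06-2X/6-311+G(d,p)//B3LYP-D3(BJ)/def2-SVP in the gas phase that comes to 17.9 kcal/mol. The third delivers a reaction energy in electronic energy between the separate, relaxed molecules of the two sides at ωB97X-D/def2-TZVP//B3LYP-D3(BJ)/def2-SVP in the gas phase that comes to 20.8 kcal/mol.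

How far does each single point stand from the geometry's own level for the barrier? Take the three in the same order. For the first, going from B3LYP-D3(BJ)/def2-SVP to M06-2X/6-31G(d)//B3LYP-D3(BJ)/def2-SVP, in electronic energy in the gas phase, raises the barrier, counted from the reactant at its lowest located minimum, by 11.2 kcal/mol. For the second, going from B3LYP-D3(BJ)/def2-SVP to M06-2X/6-311+G(d,p)//B3LYP-D3(BJ)/def2-SVP, in electronic energy in the gas phase, raises the barrier, counted from the reactant at its lowest located minimum, by 10.3 kcal/mol. For the third, going from B3LYP-D3(BJ)/def2-SVP to ωB97X-D/def2-TZVP//B3LYP-D3(BJ)/def2-SVP, in electronic energy in the gas phase, raises the barrier, counted from the reactant at its lowest located minimum, by 16.6 kcal/mol.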